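`[H]/N=[C:4](N=C)/[C:9]([OH:3])=[CH:6]\O`

C4-C6 forms and C9-C4 breaks. That is the whole change in connectivity as drawn. I start from `[H]/N=[C:4](N=C)/[C:9]([OH:3])=[CH:6]\O`. C4 is the imine carbon, and it hangs on C9. C9 carries the hydroxyl oxygen O3 and is drawn with a double bond to C6. C6 carries a hydrogen and the other hydroxyl group.

Now the product, `[H]/N=[C:4](\N=C)[CH:6](O)/[C-:9]=[O+:3]/[H]`. C4 has left C9 and sits on C6. So the imine carbon shifts from one carbon to its neighbour. C9-C6 drops to a single bond. C9-O3 rises to a double bond. C9 is then drawn with a negative formal charge and O3 with a positive one. O3 keeps its hydrogen.

What do the reacting atoms look like at the saddle point? C4, C9 and C6 form a ring of three atoms there. C4 bridges the two carbons while it moves across.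

The saddle point and the minima on both sides of it were optimised at B3LYP-D3(BJ)/def2-SVP. Every other level is a single point on those geometries. I fix the convention now: unless something else is named, an energy here is an electronic energy at B3LYP-D3(BJ)/def2-SVP in the gas phase, and a barrier is counted from the minimum at the reactant end of the path.

My questions are these. How far does the barrier move when I change the level? Which way does each change go?

I take the shifts one by one. I begin by dropping the dispersion term: set against B3LYP-D3(BJ)/def2-SVP, B3LYP/def2-SVP//B3LYP-D3(BJ)/def2-SVP moves the barrier, counted from the minimum at the reactant end of the path, by 0.0 kcal/mol, which counts as about the same, both in electronic energy in the gas phase. Then I change functional and basis set at once: set against B3LYP-D3(BJ)/def2-SVP, M06-2X/def2-TZVP//B3LYP-D3(BJ)/def2-SVP lowers the barrier, counted from the minimum at the reactant end of the path, by 3.2 kcal/mol, both in electronic energy in the gas phase. The third level comes next: set against B3LYP-D3(BJ)/def2-SVP, ωB97M-V/def2-TZVP//B3LYP-D3(BJ)/def2-SVP lowers the barrier, counted from the minimum at the reactant end of the path, by 3.9 kcal/mol, both in electronic energy in the gas phase.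

Now the heights themselves, in the same order. How high is the climb for C4 to cross? Computed side by side, on the geometries optimised at B3LYP-D3(BJ)/def2-SVP, the saddle point's and those of the minima on both sides, the barrier in electronic energy above the minimum at the reactant end of the path in the gas phase comes to 74.7 kcal/mol at B3LYP-D3(BJ)/def2-SVP, 74.7 kcal/mol at B3LYP/def2-SVP, 71.5 kcal/mol at M06-2X/def2-TZVP and 70.9 kcal/mol at ωB97M-V/def2-TZVP.

And where does the path end, seen from the start? At the geometry's own level I find a reaction energy in electronic energy between the minima at the two ends of the path at B3LYP-D3(BJ)/def2-SVP in the gas phase that comes to 56.6 kcal/mol. The next level yields a reaction energy in electronic energy between the minima at the two ends of the path at B3LYP/def2-SVP//B3LYP-D3(BJ)/def2-SVP in the gas phase that comes to 56.2 kcal/mol. Then comes a reaction energy in electronic energy between the minima at the two ends of the path at M06-2X/def2-TZVP//B3LYP-D3(BJ)/def2-SVP in the gas phase that comes to 50.9 kcal/mol. The remaining single points give a reaction energy in electronic energy between the minima at the two ends of the path at ωB97M-V/def2-TZVP//B3LYP-D3(BJ)/def2-SVP in the gas phase that comes to 48.1 kcal/mol.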